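The bonds that have to be made and broken can be read from the labels of `CC/[CH:4]=[N+:2](/C)[O-:8].C[C:3]#[C:1]Br>>CC[C@H:4]1[N:2](C)[O:8][C:3](C)=[C:1]1Br`. The step drawn here, read from left to right, is a 1,3-dipolar cycloaddition of a nitrone to an alkyne. Two bonds form, C4-C1 and O8-C3. No bond breaks: C4-N2 drops to a single bond, and C1-C3, a triple bond as drawn, is a double bond in the product. The nitrone `CC/[CH:4]=[N+:2](/C)[O-:8]` carries its reacting atoms as a chain of three, C4, N2 and O8. C4 is the carbon end of this chain: it is double-bonded to N2 and bears an ethyl group and one hydrogen. N2 is the middle atom, with a formal positive charge and a methyl group. O8 is the oxygen end, singly bonded to N2, with a formal negative charge and no other substituent. The alkyne `C[C:3]#[C:1]Br` has two different ends: C1 bears a bromine atom and C3 bears a methyl group, and neither carbon bears a hydrogen. The pairing of the ends is fixed by the drawing: C4, the carbon with the ethyl group, bonds to C1, the carbon with the bromine atom, and O8 bonds to C3, the carbon with the methyl group. The product `CC[C@@H:4]1[C:1](Br)=[C:3](C)[O:8][N:2]1C` holds a new five-membered ring of C4, N2, O8, C3 and C1, and the formal charges are gone. C4 now bears four single bonds and is drawn as a stereocentre, while bromine on C1 and methyl on C3 stand at the two ends of the new ring double bond. Counted from the separated molecules: electronic energies, gas phase, geometries from B3LYP-D3(BJ)/def2-SVP throughout. Between B3LYP/def2-SVP and B3LYP-D3(BJ)/def2-SVP this step's barrier moves by -8.2 kcal/mol: from 16.1 kcal/mol to 7.9 kcal/mol. For that change the class's median is -7.7 kcal/mol over 194 steps computed alike; eight of ten lie between -9.1 kcal/mol and -6.1 kcal/mol; this step lies inside that span. Add the class's median to a barrier at B3LYP/def2-SVP: in eight of ten or more of these steps the sum lay within 1.6 kcal/mol of the barrier at B3LYP-D3(BJ)/def2-SVP; on a next step of the class allow for as much. On this step itself 16.1 kcal/mol with the median added gives 8.4 kcal/mol, 0.5 kcal/mol from the 7.9 kcal/mol at B3LYP-D3(BJ)/def2-SVP: within that allowance.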